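The ring of `Cl[C:3]1=[CH:1]CC[CH:8]=[CH:6]1` holds six carbons, four of them in a conjugated pair of double bonds that runs from C1 through C3 and C6 to C8. Chlorine sits on C3, an inner carbon of that unit, directly beside the terminus C1; the other terminus, C8, has the unsubstituted C6 as its neighbour. Two methylene groups tie C1 and C8 together at the back of the ring. The partner `O=C[CH:7]=[CH2:9]` offers the double bond C9-C7, with the aldehyde group on C7 and two hydrogens on C9. In the product `O=C[C@@H:7]1[C@@H:8]2CC[C@@H:1]([C:3](Cl)=[CH:6]2)[CH2:9]1` each terminus of the four-carbon unit is joined to one carbon of the alkene. C1-C9 forms, and C8-C7 forms. C1-C3 drops to a single bond, C6-C8 drops to a single bond, and C9-C7 drops to a single bond, while C3-C6 rises to a double bond that still carries the chlorine. The product is therefore bicyclic, with the aldehyde-bearing C7 attached to C8, the terminus remote from chlorine. At the saddle point the reacting atoms close a ring of six atoms, in the exo arrangement, with the aldehyde partner s-cis. How high does this saddle point lie above the two free molecules, and how does the answer depend on the level chosen for the energy? A convention comes first: what follows is electronic energy at B3LYP-D3(BJ)/def2-SVP in the gas phase wherever nothing else is named, with each barrier counted from the separated molecules. The optimised structures yield a barrier in electronic energy above the separated molecules at B3LYP-D3(BJ)/def2-SVP in the gas phase that comes to 8.6 kcal/mol. The product side is described by a reaction energy in electronic energy between the separate, relaxed molecules of the two sides at B3LYP-D3(BJ)/def2-SVP in the gas phase that comes to -36.8 kcal/mol. The same structures are kept throughout what comes next. The next level gives a barrier in electronic energy above the separated molecules at PBE0-D3(BJ)/def2-SVP//B3LYP-D3(BJ)/def2-SVP in the gas phase that comes to 7.0 kcal/mol; going from B3LYP-D3(BJ)/def2-SVP to PBE0-D3(BJ)/def2-SVP//B3LYP-D3(BJ)/def2-SVP, in electronic energy in the gas phase, lowers the barrier, counted from the separated molecules, by 1.6 kcal/mol. Its companion value is a reaction energy in electronic energy between the separate, relaxed molecules of the two sides at PBE0-D3(BJ)/def2-SVP//B3LYP-D3(BJ)/def2-SVP in the gas phase that comes to -47.2 kcal/mol. The third level has a barrier in electronic energy above the separated molecules at ωB97X-D/6-311+G(d,p)//B3LYP-D3(BJ)/def2-SVP in the gas phase that comes to 16.1 kcal/mol, along with a reaction energy in electronic energy between the separate, relaxed molecules of the two sides at ωB97X-D/6-311+G(d,p)//B3LYP-D3(BJ)/def2-SVP in the gas phase that comes to -38.4 kcal/mol. Against the starting level, going from B3LYP-D3(BJ)/def2-SVP to ωB97X-D/6-311+G(d,p)//B3LYP-D3(BJ)/def2-SVP, in electronic energy in the gas phase, raises the barrier, counted from the separated molecules, by 7.5 kcal/mol. The fourth level has a barrier in electronic energy above the separated molecules at ωB97M-V/def2-TZVP//B3LYP-D3(BJ)/def2-SVP in the gas phase that comes to 17.2 kcal/mol, along with a reaction energy in electronic energy between the separate, relaxed molecules of the two sides at ωB97M-V/def2-TZVP//B3LYP-D3(BJ)/def2-SVP in the gas phase that comes to -38.2 kcal/mol. As for its shift, going from B3LYP-D3(BJ)/def2-SVP to ωB97M-V/def2-TZVP//B3LYP-D3(BJ)/def2-SVP, in electronic energy in the gas phase, raises the barrier, counted from the separated molecules, by 8.6 kcal/mol.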